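Two bonds have to form in `[cH:11]1[cH:4][n:5][n:3][cH:6][n:2]1.CC/[CH:10]=[CH:1]/C>>CC[C@@H:10]1[C@H:6]2[N:3]=[N:5][C@H:4]([CH:11]=[N:2]2)[C@H:1]1C`: C4-C1 and C6-C10. No bond breaks outright as drawn. C4 and C6 stand opposite each other in the six-membered ring of the triazine, with N5 and N3 on one side and C11 and N2 on the other. C10 carries the ethyl group and C1 the methyl group.

The rest of the change lies in the bond orders. C1-C10 drops to a single bond, and so do C4-N5, N3-C6, C11-C4 and C6-N2. N5-N3 and C11-N2 each rise to a double bond.

As drawn, from left to right, this step is a Diels-Alder reaction of an azine with an alkene.

The saddle point and the minima on both sides were optimised at B3LYP-D3(BJ)/def2-SVP, and each other level here is a single point on those structures. What height does the saddle point have at its own level? What do the other two levels make of the same structures? And how far from the reference does each of them lie?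

Energies are given in electronic energy at B3LYP-D3(BJ)/def2-SVP in the gas phase, unless something else is named, and a barrier is counted from the separated molecules. The step from the starting pair up to the saddle point comes out as a 16.4 kcal/mol barrier in electronic energy above the separated molecules at B3LYP-D3(BJ)/def2-SVP in the gas phase. The single point with a new functional on the same basis set gives a 13.0 kcal/mol barrier in electronic energy above the separated molecules at PBE0-D3(BJ)/def2-SVP//B3LYP-D3(BJ)/def2-SVP in the gas phase. The remaining single point, with its own functional and basis set, gives a 20.2 kcal/mol barrier in electronic energy above the separated molecules at ωB97X-D/6-311+G(d,p)//B3LYP-D3(BJ)/def2-SVP in the gas phase.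

Now the whole step, from the triazine and the alkene to the bicyclic product. The level of the optimisation has a reaction energy of -15.3 kcal/mol in electronic energy between the separate, relaxed molecules of the two sides at B3LYP-D3(BJ)/def2-SVP in the gas phase. The next level in the same order has a reaction energy of -24.6 kcal/mol in electronic energy between the separate, relaxed molecules of the two sides at PBE0-D3(BJ)/def2-SVP//B3LYP-D3(BJ)/def2-SVP in the gas phase. The third one has a reaction energy of -19.3 kcal/mol in electronic energy between the separate, relaxed molecules of the two sides at ωB97X-D/6-311+G(d,p)//B3LYP-D3(BJ)/def2-SVP in the gas phase.

What separates each barrier from the reference? For the single point on the same basis set, with B3LYP-D3(BJ)/def2-SVP as the reference, PBE0-D3(BJ)/def2-SVP//B3LYP-D3(BJ)/def2-SVP gives a barrier, counted from the separated molecules, that is 3.4 kcal/mol lower, in electronic energy in the gas phase. For the remaining single point, with B3LYP-D3(BJ)/def2-SVP as the reference, ωB97X-D/6-311+G(d,p)//B3LYP-D3(BJ)/def2-SVP gives a barrier, counted from the separated molecules, that is 3.8 kcal/mol higher, in electronic energy in the gas phase.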